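Question: which bonds change in the step `O=[C:7]=[CH:8]/[CH:5]=[CH:4]\[CH:2]=[CH:3]/OC(F)(F)F>>O=[C:7]1[CH:8]=[CH:5][CH:4]=[CH:2][C@@H:3]1OC(F)(F)F`, and how high is its barrier?

In the reactant `O=[C:7]=[CH:8]/[CH:5]=[CH:4]\[CH:2]=[CH:3]/OC(F)(F)F`, the two atoms that must bond stand at the ends of an open chain of six carbons. C7 is the ketene carbon, doubly bonded to the oxygen and to C8, and it bears no hydrogen. C3 bears one hydrogen and, through its oxygen, the trifluoromethoxy group, and it is doubly bonded to C2.

The step drawn here, read from left to right, is a six-electron ring closure of a dienylketene to a cyclohexa-2,4-dienone.

The chain runs C7, C8, C5, C4, C2, C3, with double bonds drawn at C7-C8, C5-C4 and C2-C3. The bond C7-C3 forms between the two chain ends. C7-C8, C5-C4 and C2-C3 each drop to a single bond. C8-C5 rises to a double bond, and so does C4-C2. In the product `O=[C:7]1[CH:8]=[CH:5][CH:4]=[CH:2][C@@H:3]1OC(F)(F)F`, the new bond closes a six-membered carbon ring. C7 is now a ring ketone carbon, and C3 is a saturated ring carbon bearing hydrogen, the trifluoromethoxy group, C2 and C7: four different substituents, drawn with one configuration.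

In this class one molecule passes through the saddle point; level, geometries and harmonic frequencies: B3LYP-D3(BJ)/def2-SVP; an ideal gas, 298.15 K, 1 atm; barriers count from the minimum at the reactant end of the path. Three terms lead from the electronic barrier to the free energy of activation: zero-point energy, thermal enthalpy, and minus the temperature times the entropy, each as a change. For this step the calculation gives 18.2 kcal/mol in electronic energy and 19.3 kcal/mol in free energy: its correction is +1.1 kcal/mol. In the 66 steps counted for this class the median correction is +1.0 kcal/mol, four in five from +0.6 kcal/mol to +1.3 kcal/mol; this step's correction lies inside that range. On a further step of the class add 1.0 kcal/mol to the electronic barrier and keep a margin of 0.4 kcal/mol: that held in at least four of five counted steps. Applied here the rule yields 19.2 kcal/mol, the calculation 19.3 kcal/mol; that leaves 0.1 kcal/mol, which is inside the margin.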